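Bonds to sort out on `COc1ccc([CH:5]=[N+:7]=[N-:6])cc1.FC(F)(F)[C:4]#[CH:9]>>COc1ccc([C@@H:5]2[N:7]=[N:6][C:4](C(F)(F)F)=[CH:9]2)cc1`: C5-C9 and N6-C4 are the two to make, and what gives way is bond order, at C5-N7 and C9-C4. As drawn, from left to right, this step is a 1,3-dipolar cycloaddition of a diazo compound to an alkyne.

The diazo compound is `COc1ccc([CH:5]=[N+:7]=[N-:6])cc1`: a benzene ring with a methoxy group on one carbon and, para to it, the diazo chain. That chain runs C5, N7, N6. C5 carries one hydrogen and the aryl ring and is double-bonded to N7. N7 has the formal plus charge, and N6, the terminal nitrogen, has the formal minus charge. The alkyne is `[CH:9]#[C:4]C(F)(F)F`, with the triple bond C9-C4 at the end of the molecule: C9 bears one hydrogen, and C4 bears the trifluoromethyl group.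

The pairing as drawn is C5 with C9 and N6 with C4: the carbon end of the diazo chain meets the alkyne's terminal carbon, and the nitrogen end meets the carbon with the trifluoromethyl group. C5-C9 forms as a new bond, and N6-C4 forms as a new bond. C5-N7 drops to a single bond, and C9-C4 drops to a double bond. The drawn N7-N6 link is a double bond on both sides of the arrow.

The product `COc1ccc([C@H:5]2[CH:9]=[C:4](C(F)(F)F)[N:6]=[N:7]2)cc1` has a new five-membered ring of C5, N7, N6, C4 and C9, with two double bonds in the ring and no formal charges. C5 is now a saturated ring carbon holding its hydrogen and the aryl ring, drawn with a defined configuration.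

Both barriers are electronic energies in the gas phase, counted from the separated molecules, on geometries from B3LYP-D3(BJ)/def2-SVP. The barrier of this step: 11.7 kcal/mol at M06-2X/def2-TZVP; 10.1 kcal/mol at ωB97M-V/def2-TZVP; the move, -1.6 kcal/mol. Its class, 226 steps computed alike, has a median of -1.9 kcal/mol for that change, with eight of ten from -2.4 kcal/mol to -1.4 kcal/mol: this step lies inside that span. A next step of this class computed alike: its barrier at M06-2X/def2-TZVP plus the class's median, give or take 0.5 kcal/mol, is what to expect at ωB97M-V/def2-TZVP: it held in eight of ten or more of these steps. Tried on this step: 9.8 kcal/mol expected, 10.1 kcal/mol found at ωB97M-V/def2-TZVP: off by 0.3 kcal/mol, inside the allowance.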